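The forecaster had the structures, the bonds that change, the level of theory, the medium and the question; it had no number from the calculation. Drawn with labels, the step is `CC[C:2]#[N+:7][CH2-:1].C[C:5]#[C:6]c1ccc(Br)cc1>>CC[C:2]1=[N:7][CH2:1][C:6](c2ccc(Br)cc2)=[C:5]1C`. As drawn, from left to right, this step is a 1,3-dipolar cycloaddition of a nitrile ylide to an alkyne. Partner A is `[CH2-:1][N+:7]#[C:2]CC`, which bears C1, C2 and N7, and partner B is `C[C:5]#[C:6]c1ccc(Br)cc1`, which bears C5 and C6. In partner A, C2 carries the ethyl group and is triple-bonded to the positively charged N7. N7 is bonded to C1, a methylene carbon with the negative formal charge. In partner B, C5 is triple-bonded to C6; C5 carries the methyl group and C6 the bromophenyl ring. Two bonds form, C2-C5 and C1-C6, and C5-C6 drops to a double bond, as does C2-N7. The product holds a five-membered ring with one nitrogen atom.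

The forecaster thought partner A would be among the most reactive of dipoles. It reasoned that a high-lying filled orbital would sit on C1 and a low-lying empty orbital on C2, but it was probably mistaken about the filled orbital, which in such a nitrile ylide is usually largest on C2. The forecaster expected partner B to respond readily even as an unactivated alkyne. It reasoned that the two substituted alkyne ends would add to the climb, but that the aryl ring at C6 would help by extending conjugation. The forecaster inferred a figure for the barrier above the complex of the two partners from these points. The forecaster expected C1-C6 to be the shorter forming bond and C2-C5 the longer one at the transition state. Taking C1 rather than C2 for the nucleophilic carbon, probably wrongly, it reasoned that C1 would close on C6 while the carbene-like carbon C2 would trail toward C5. The forecaster assumed that C2 would close only once charge had built up on C5. The forecaster concluded that a ready and strongly exothermic step would have an early transition state close to the reactants.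

The calculation takes up these questions in turn. Unless something else is named, barriers are counted from the complex of the two partners and given in electronic energy, in the gas phase, at ωB97M-V/def2-TZVP//B3LYP-D3(BJ)/def2-SVP. The saddle point of the step has a single imaginary frequency of 297i cm-1, and the path has a single stage. The energy profile carries a barrier of 14.8 kcal/mol at ωB97M-V/def2-TZVP//B3LYP-D3(BJ)/def2-SVP in the gas phase, in electronic energy, above the complex of the two partners. The blind forecast of 8.0 kcal/mol for the barrier in electronic energy above the complex of the two partners at ωB97M-V/def2-TZVP//B3LYP-D3(BJ)/def2-SVP in the gas phase proved 6.8 kcal/mol too low.

The geometry of the saddle point comes next, and the optimised structure has C2-C5 at 2.34 Å at the transition state. The forecast of 2.75 Å for C2-C5 proved 0.41 Å too long. The other forming bond appears as C1-C6 at 2.60 Å. The forecast of 2.25 Å for C1-C6 proved 0.35 Å too short. For comparison, the ring closes with C2-C5 at 1.48 Å at the product end of the path and C1-C6 at 1.51 Å. The whole step comes with a -89.1 kcal/mol reaction energy at ωB97M-V/def2-TZVP//B3LYP-D3(BJ)/def2-SVP in the gas phase, in electronic energy, between the minima at the two ends of the path.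

For the electrons, the bond orders are of Wiberg's kind, in the IAO basis and the charges are IAO charges, at B3LYP-D3(BJ)/def2-SVP. Between the partners, partner A has given up 0.16 e of charge at the transition state, and partner B has taken up 0.16 e of charge at the transition state. On the orbital side, the gap from the HOMO of partner A to the LUMO of partner B at B3LYP-D3(BJ)/def2-SVP, 4.1 eV, is smaller than the gap from the HOMO of partner B to the LUMO of partner A at B3LYP-D3(BJ)/def2-SVP, 6.2 eV. The two forming bonds show a C2-C5 bond order of 0.24 at the transition state and a C1-C6 bond order of 0.16. The bonds of the old framework show a C5-C6 bond order of 2.51 and a C1-N7 bond order of 1.49. Measured against the whole path, C2-C5 stands at 22% of its change in bond order, and C1-C6 stands at 16% of its change in bond order. The two forming bonds have made 19% of their change in bond order on average, and the saddle point has a synchronicity of 0.84 at the transition state. The blind forecast that the transition state would be early holds: this is an early transition state.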